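`Clc1ccc([CH:6]=[N+:8]=[N-:9])cc1.FC(F)(F)[C:5]#[CH:2]`

Five reacting atoms make the ring at the saddle point, read around it as C6, C2, C5, N9, N8, and this is the reaction they belong to: `Clc1ccc([CH:6]=[N+:8]=[N-:9])cc1.FC(F)(F)[C:5]#[CH:2]>>FC(F)(F)[C:5]1=[CH:2][C@H:6](c2ccc(Cl)cc2)[N:8]=[N:9]1`. As drawn, from left to right, this step is a 1,3-dipolar cycloaddition of a diazo compound to an alkyne.

Notes on the partners. The diazo compound is `[N-:9]=[N+:8]=[CH:6]c1ccc(Cl)cc1`: a benzene ring with chlorine para to the ring carbon that carries C6. C6 bears one hydrogen and that ring, and it is double-bonded to N8. N8 is double-bonded to the terminal nitrogen N9; as drawn, N8 has a formal plus charge and N9 a formal minus charge. The alkyne is `[CH:2]#[C:5]C(F)(F)F`. Its terminal carbon C2 bears one hydrogen, its internal carbon C5 bears the trifluoromethyl group, and C2-C5 is the triple bond.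

Now the changes. The two ends of the chain C6, N8, N9 attach to the two alkyne carbons, and two bonds form. C6-C2 is a new bond between the diazo carbon and the hydrogen-bearing alkyne carbon. N9-C5 is a new bond between the terminal nitrogen and the carbon with the trifluoromethyl group. C6-N8 drops to a single bond. C2-C5 is a double bond in the product. N9-N8 is drawn as a double bond on both sides of the arrow.

What is new in `FC(F)(F)[C:5]1=[CH:2][C@H:6](c2ccc(Cl)cc2)[N:8]=[N:9]1` is a ring of five atoms, free of formal charges, with C6 now a stereocentre bearing hydrogen and the chlorophenyl group, C2 still bearing its hydrogen and C5 its trifluoromethyl group.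

Both barriers count from the separated molecules, at B3LYP-D3(BJ)/def2-SVP in the gas phase, with geometries and harmonic frequencies of that level; in this class two molecules meet at the saddle point. The energy that vibrations keep at absolute zero, the zero-point energy, differs between starting point and saddle point: that difference is added. 8.7 kcal/mol in electronic energy, 9.5 kcal/mol with zero-point energy: a correction of +0.8 kcal/mol. Over 227 counted reactions of the class: a median of +0.8 kcal/mol, +0.5 kcal/mol to +1.2 kcal/mol for four in five. For a further reaction of the class: its electronic barrier plus 0.8 kcal/mol, margin 0.4 kcal/mol: enough in at least four of five counted reactions. Here: 8.7 kcal/mol plus 0.8 kcal/mol makes 9.5 kcal/mol, against 9.5 kcal/mol computed: 0.0 kcal/mol apart, inside the margin.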